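`[N-:3]=[N+:8]=[O:2].CC(C)N1C(=O)[CH:1]=[CH:5]C1=O`

Which bonds have to be made and broken at the labelled atoms C1, C5, O2 and N3 in `[N-:3]=[N+:8]=[O:2].CC(C)N1C(=O)[CH:1]=[CH:5]C1=O>>CC(C)N1C(=O)[C@@H:1]2[O:2][N:8]=[N:3][C@@H:5]2C1=O`?

As drawn, from left to right, this step is a 1,3-dipolar cycloaddition of nitrous oxide to an alkene.

On the left stand two molecules. Nitrous oxide is the open chain N3, N8, O2, with a formal negative charge on N3, a formal positive charge on N8 and a double bond on each side of N8. The alkene is part of a five-membered imide ring: the ring nitrogen carries an isopropyl group and sits between two carbonyl carbons, and the other two ring atoms, C1 and C5, are joined by the double bond. Each of C1 and C5 bears one hydrogen and one carbonyl carbon.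

On the right stands a single bicyclic molecule with no formal charges. Two bonds form, O2-C1 and N3-C5. O2-N8 drops to a single bond, and C1-C5 drops to a single bond. No pair of atoms bonded on the left is parted on the right. The new five-membered ring runs C1, O2, N8, N3, C5 and shares C1-C5 with the imide ring. C1 and C5 are drawn as stereocentres.

By reaction energy is meant the difference between the separate, relaxed molecules of the two sides; the comparison is of electronic energies in the gas phase; both levels are run on one set of geometries, from B3LYP-D3(BJ)/def2-SVP.

For this step the calculation gives a reaction energy of -5.6 kcal/mol at M06-2X/def2-TZVP and of -8.0 kcal/mol at ωB97M-V/def2-TZVP: a shift of -2.4 kcal/mol.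

Among the 152 steps counted for this class, the median shift is -2.5 kcal/mol, with eight of ten between -3.0 kcal/mol and -1.8 kcal/mol; this step is among those counted and lies inside that span.

For a further step in this class, its reaction energy at M06-2X/def2-TZVP less 2.5 kcal/mol stands for the one at ωB97M-V/def2-TZVP, allowing 0.7 kcal/mol (how far that span reaches from its median); that margin is on the change of level alone.

Worked on this step, -5.6 kcal/mol less 2.5 kcal/mol makes -8.1 kcal/mol; the calculation at ωB97M-V/def2-TZVP has -8.0 kcal/mol, 0.1 kcal/mol away, inside the margin.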